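First thought on seeing the structures: `COC(=O)C[C:1]#[N+:5][S-:3].CO[CH:4]=[CH2:6]>>COC(=O)C[C:1]1=[N:5][S:3][C@@H:4](OC)[CH2:6]1` closes a ring of five atoms. The step drawn here, read from left to right, is a 1,3-dipolar cycloaddition of a nitrile sulfide to an alkene. Partner A is `COC(=O)C[C:1]#[N+:5][S-:3]`, which bears C1, S3 and N5, and partner B is `[CH2:6]=[CH:4]OC`, which bears C4 and C6.

I read the drawing before anything else. Two bonds form, C1-C6 and S3-C4. C6-C4 drops to a single bond, and the triple bond C1-N5 drops to a double bond. The methoxy group sits on C4, and C6 is the methylene end of the alkene. S3 carries the formal negative charge, and N5 carries the formal positive one.

Now the forecaster's line of thought, step by step. The forecaster reasoned that the methoxy group would push electron density into the alkene and onto C6. It reasoned that C1 would be the electron-poor end of the dipole and that S3 would be the soft end. The forecaster concluded that the pairing of C6 with C1 should dominate and that this bond should be well advanced at the transition state. The forecaster thought that S3-C4 should lag and stay long, since a large diffuse sulfur should bond at a greater distance. The forecaster reasoned that a very stable product and a reactive dipole should put the transition state early. The forecaster inferred a figure for the barrier from the electron-rich alkene and the reactive dipole. It guessed a length for each forming bond as well.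

I go to the calculation now, and I take the geometry first. The saddle point has a single imaginary frequency of 316i cm-1. The path runs in one stage.

The carbon end comes up for inspection: the optimised structure has C1-C6 at 2.21 Å at the transition state. The forecast of 2.20 Å for C1-C6 came out 0.01 Å too short, which counts as a hit.

I move to the sulfur end, where I read S3-C4 at 3.07 Å. The forecast of 2.55 Å for S3-C4 came out 0.52 Å too short.

For scale, the closed ring has C1-C6 at 1.52 Å at the product end of the path and S3-C4 at 1.88 Å.

How far have the bonds come? The charges are IAO charges and the bond orders are of Wiberg's kind, in the IAO basis, at B3LYP-D3(BJ)/def2-SVP. The saddle point carries C1-C6 with a bond order of 0.29 at the transition state and S3-C4 with a bond order of 0.16. The two drawn multiple bonds stand at C1-N5 with a bond order of 2.21 and C6-C4 with a bond order of 1.59. Put as progress, C1-C6 has made 29% of its change in bond order, and S3-C4 has made 17% of its change in bond order. On average the two forming bonds stand at 23% of their change in bond order. The blind forecast that the transition state would be early holds: this is an early transition state.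

Next I want the motion itself. C1-C6 makes up 88% of the stretching of the two forming bonds in the imaginary mode, and S3-C4 makes up 12% of the stretching of the two forming bonds in the imaginary mode. Along the path C1-C6 changes before S3-C4.

Charge next. Partner A has taken up 0.09 e of charge at the transition state, and partner B has given up 0.09 e of charge at the transition state.

That leaves the energy, the question I kept for the end. Unless something else is named, an energy here is an electronic energy at ωB97M-V/def2-TZVP on geometries from B3LYP-D3(BJ)/def2-SVP in the gas phase, and a barrier is counted from the separated molecules. The two sides of the equation come before the climb: the calculation gives a reaction energy of -53.5 kcal/mol in electronic energy between the separate, relaxed molecules of the two sides at ωB97M-V/def2-TZVP//B3LYP-D3(BJ)/def2-SVP in the gas phase.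

Then the climb, and I split it into its parts. The electronic distortion energy of partner B at B3LYP-D3(BJ)/def2-SVP in the gas phase, 5.6 kcal/mol, is smaller than that of partner A, 12.5 kcal/mol. Against that cost stands an electronic interaction energy of -16.0 kcal/mol between the two distorted partners at the transition state at B3LYP-D3(BJ)/def2-SVP in the gas phase. The 12.5 kcal/mol of electronic energy to distort partner A, the 5.6 kcal/mol of electronic energy to distort partner B and the electronic interaction energy of -16.0 kcal/mol between them add up to the barrier of 2.1 kcal/mol in electronic energy above the separated molecules at B3LYP-D3(BJ)/def2-SVP in the gas phase.

One figure remains, and I commit to it as the answer for this step: a barrier of 7.7 kcal/mol in electronic energy above the separated molecules at ωB97M-V/def2-TZVP//B3LYP-D3(BJ)/def2-SVP in the gas phase. The blind forecast of 13.0 kcal/mol for the barrier in electronic energy above the separated molecules at ωB97M-V/def2-TZVP//B3LYP-D3(BJ)/def2-SVP in the gas phase came out 5.3 kcal/mol too high.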